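Which groups sit on the reacting atoms of `C[C:4]#[N+:2][O-:1].O=C1CC[CH:8]=[C:6]1Br>>C[C:4]1=[N:2][O:1][C@@:6]2(Br)C(=O)CC[C@@H:8]12`? In the nitrile oxide, a methyl group sits on C4, C4 is triply bonded to N2, and N2 is singly bonded to the terminal oxygen O1. The formal charges stand on this chain: plus on N2, minus on O1. The other partner has a ring of five atoms: the carbonyl carbon, two methylene carbons, C8 and C6. C6 carries the bromine and is bonded to the carbonyl carbon. C8 carries a hydrogen and is bonded to a ring methylene group. The double bond of the ring lies between these two.

Which end meets which? The product settles this by its connectivity. C4 is bonded to C8, and O1 is bonded to C6. So the oxygen ends up on the carbon that bears the bromine, and the carbon with the methyl group ends up on the carbon that bears the hydrogen.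

What becomes of the bonds already present? Two bonds form, C4-C8 and O1-C6. C8-C6 drops to a single bond. C4-N2 is drawn triple in the reactant and double in the product. N2-O1 is drawn as a single bond on both sides. The product carries no formal charges.

What does the product look like? A new ring of five atoms runs through C4, N2, O1, C6 and C8, and it shares the C8-C6 bond with the carbocycle. The methyl group stays on C4, the bromine stays on C6, and the carbonyl group stays in the carbocycle. C6 and C8 are both drawn as stereocentres.

And the saddle point between these structures? There the reacting atoms form a ring of five atoms.

How high is the barrier of this step? Each number in a solvent rests on single points at the gas-phase geometries, in electronic energy at B3LYP-D3(BJ)/def2-SVP, and is set against the gas phase; the barrier is counted from the complex of the two partners; up to 0.5 kcal/mol counts as about the same. The calculation gives a barrier of 21.0 kcal/mol in the gas phase.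

For acetonitrile, the conductor-like model lowers the barrier by 3.8 kcal/mol; SMD lowers it by 3.7 kcal/mol. For toluene, the conductor-like model lowers the barrier by 1.8 kcal/mol; SMD lowers it by 1.2 kcal/mol. Acetonitrile leaves the barrier 2.0 kcal/mol below where toluene leaves it, both in the conductor-like model.

By charge is meant the IAO charge. The labelled atoms are O1, N2 and C4 of the nitrile oxide and C6 and C8 of the ring alkene; at them C4-C8 and O1-C6 form, C8-C6 drops to a single bond, and C4-N2 is drawn triple in the reactant and double in the product. At the transition state the labelled atoms bear 0.13 e less charge, signs aside, than at the reactant end of the path. Take 100 steps computed alike whose labelled atoms bear over 0.10 e less charge, signs aside, at the transition state: acetonitrile in the conductor-like model lowers the barrier in 31 of them, leaves it about the same in 37 and raises it in 32; this step is among the 31 with the lower barrier; in SMD acetonitrile lowers this step's barrier.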